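On seeing `CC[CH:3]=[N+:7]=[N-:8].COC(=O)C[C:6](C)=[CH2:4]>>CC[C@@H:3]1[N:7]=[N:8][C@:6](C)(CC(=O)OC)[CH2:4]1` the forecaster thought of a five-membered ring closing between the two molecules. The step drawn here, read from left to right, is a 1,3-dipolar cycloaddition of a diazo compound to an alkene. Partner A is `CC[CH:3]=[N+:7]=[N-:8]`, which bears C3, N7 and N8, and partner B is `[CH2:4]=[C:6](C)CC(=O)OC`, which bears C4 and C6.

Before anything is weighed, what can be read off the drawing? Two bonds form, C3-C4 and N8-C6. C3 bears an ethyl group. C4 is the terminal methylene carbon of the alkene. C6 is its inner carbon, and it carries a methyl group and a methylene group that leads on to the ester group.

What would decide the height of the climb? The forecaster reasoned that an alkene with no activating group would offer a limited orbital match. It thought the ethyl group on C3 and the quaternary centre forming at C6 would add some cost. It judged that C3 and C4 would still meet with ease. It assumed that part of the entropy penalty would be paid already in the complex of the two partners. The forecaster inferred its figure for the barrier above that complex from these points.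

And the lengths at the saddle point? The forecaster reasoned that the nucleophilic carbon C3 would reach the methylene carbon C4 easily. C3-C4 should therefore be the shorter of the two new bonds. N8-C6 would be forming at the substituted carbon and should be the longer.

And the look of the transition state? Both new bonds should still be long there, and the alkene should be only slightly pyramidalised. The forecaster concluded that a favourable step forming two new bonds would have an early transition state.

Now the calculation, with a check at each point. How many stages must the path cross? The path has a single stage.

Where do the two new bonds stand at the saddle point? The optimised structure has C3-C4 at 2.17 Å at the transition state. The forecast of 2.20 Å for C3-C4 is 0.03 Å longer than the calculated value and counts as a hit. The other new bond appears as N8-C6 at 2.40 Å. The forecast of 2.50 Å for N8-C6 is 0.10 Å longer than the calculated value and counts as a hit.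

A length needs an end point to be judged against. The finished ring has C3-C4 at 1.54 Å at the product end of the path and N8-C6 at 1.50 Å.

What has to be known now is what the atoms share at those distances. Bond orders are Wiberg bond orders in the IAO basis and charges are IAO charges, at B3LYP-D3(BJ)/def2-SVP. The saddle point carries a C3-C4 bond order of 0.38 at the transition state and an N8-C6 bond order of 0.26. The old framework answers as well, with a C3-N7 bond order of 1.27, a C4-C6 bond order of 1.55 and an N7-N8 bond order of 2.26.

How far has each new bond come? C3-C4 stands at 39% of its change in bond order, and N8-C6 stands at 27% of its change in bond order. On average the two forming bonds stand at 33% of their change in bond order, with a synchronicity of 0.83 at the transition state. Where does that place the saddle point on the path? The blind forecast that the transition state would be early holds: the saddle point is early.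

What does it cost to get there? The convention has to come before any figure. Here the level is PBE0-D3(BJ)/def2-TZVP//B3LYP-D3(BJ)/def2-SVP in the gas phase, energies are told in free energy (low modes after Grimme, 1 atm) and a barrier is measured from the complex of the two partners, save where something else is named.

Which pair of frontier orbitals comes into play? Partner A shows the HOMO of partner A at -5.7 eV at B3LYP-D3(BJ)/def2-SVP and the LUMO of partner A at -1.2 eV at B3LYP-D3(BJ)/def2-SVP. Partner B shows the HOMO of partner B at -6.9 eV at B3LYP-D3(BJ)/def2-SVP and the LUMO of partner B at -0.2 eV at B3LYP-D3(BJ)/def2-SVP. The gap from the HOMO of partner A to the LUMO of partner B at B3LYP-D3(BJ)/def2-SVP, 5.5 eV, and the gap from the HOMO of partner B to the LUMO of partner A at B3LYP-D3(BJ)/def2-SVP, 5.7 eV, are about the same.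

Does charge cross between the partners at the saddle point? Partner A has given up 0.08 e of charge at the transition state, and partner B has taken up 0.08 e of charge at the transition state.

Which partner pays for the deformation? The electronic distortion energy of partner B at B3LYP-D3(BJ)/def2-SVP in the gas phase, 9.1 kcal/mol, is smaller than that of partner A, 18.9 kcal/mol. How do these costs meet the attraction between the partners? The 18.9 kcal/mol of electronic energy to distort partner A, the 9.1 kcal/mol of electronic energy to distort partner B and the electronic interaction energy of -19.3 kcal/mol between them add up to the barrier of 8.7 kcal/mol in electronic energy above the separated molecules at B3LYP-D3(BJ)/def2-SVP in the gas phase.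

What is the balance between the two ends of the path? The step closes with a -28.4 kcal/mol reaction energy at PBE0-D3(BJ)/def2-TZVP//B3LYP-D3(BJ)/def2-SVP in the gas phase, in free energy (low modes after Grimme, 1 atm), between the minima at the two ends of the path.

What remains is the height of the climb in free energy. The calculation arrives at a barrier of 19.5 kcal/mol at PBE0-D3(BJ)/def2-TZVP//B3LYP-D3(BJ)/def2-SVP in the gas phase, in free energy (low modes after Grimme, 1 atm), above the complex of the two partners. The blind forecast of 22.0 kcal/mol for the barrier in free energy (low modes after Grimme, 1 atm) above the complex of the two partners at PBE0-D3(BJ)/def2-TZVP//B3LYP-D3(BJ)/def2-SVP in the gas phase lies 2.5 kcal/mol over the calculated value.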